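`CC[O:9][C:5]1(CC2CC2)[N:6]=[N:2]1>>CC[O:9][C:5]CC1CC1.[N:6]#[N:2]`

`CC[O:9][C:5]1(CCOC)[N:6]=[N:2]1>>CC[O:9][C:5]CCOC.[N:6]#[N:2]`

The pair shown is made of two reactions of a single class: from left to right as drawn, a loss of dinitrogen from a diazirine to a carbene each time.

Same core in the cyclopropyl member and the methoxymethyl member: the left-hand side is one molecule, a diazirine, with a three-membered ring of one carbon and two nitrogens, the nitrogens joined by a double bond. The right-hand side of each member is two separate molecules, a carbene and dinitrogen. The ring atoms are C5, N6 and N2; C5 carries O9 of an ethoxy group and a side chain that begins with a methylene. C5-N6 breaks and C5-N2 breaks, so the ring is gone and C5 has two neighbours on the right-hand side, O9 and that methylene. N6-N2 is drawn double on the left-hand side and triple on the right-hand side. The one thing changed from member to member is the group on that methylene: a cyclopropyl ring in the cyclopropyl member, a methoxymethyl group in the methoxymethyl member. It sits further off on both sides: one methylene stands between it and C5.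

The same structures, those optimised at B3LYP-D3(BJ)/def2-SVP, are used at both levels; which member has the lower, that is the more negative, reaction energy is said only for differences above 1.0 kcal/mol; what is compared throughout is the electronic reaction energy in the gas phase; one definition serves both members: right-hand side less left-hand side, taken between the separate, relaxed molecules of the two sides.

At B3LYP/def2-SVP, 0.9 kcal/mol is computed as the reaction energy of the cyclopropyl member, 3.3 kcal/mol as that of the methoxymethyl member: a difference of 2.4 kcal/mol, and the cyclopropyl member lies lower.

At B3LYP-D3(BJ)/def2-SVP the reaction energy of the cyclopropyl member is 4.7 kcal/mol and that of the methoxymethyl member 4.7 kcal/mol: to the tenth the two values agree, too close to call.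

On paper, the methoxymethyl member's reaction forwards and the cyclopropyl member's backwards add up to an exchange, whose energy is the methoxymethyl member's reaction energy less the cyclopropyl member's.

On going from B3LYP/def2-SVP to B3LYP-D3(BJ)/def2-SVP the reaction energy of the cyclopropyl member shifts by +3.8 kcal/mol, the one of the methoxymethyl member by +1.4 kcal/mol; the difference was +2.4 kcal/mol and becomes 0.0 kcal/mol: a change of 2.4 kcal/mol.

From 78 reactions of this class 102 pairs were formed and counted: the median sizes are 2.9 kcal/mol for the shift of a reaction energy and 0.4 kcal/mol for the change of a difference; in eight pairs out of ten the change stays at 1.3 kcal/mol or less; of 71 pairs with a lower member at B3LYP/def2-SVP, that member is still the lower at B3LYP-D3(BJ)/def2-SVP in 55, the other one in 1, and the call is too close in 15; that count includes this pair.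

On a further pair from this class, take the difference as it stands at B3LYP/def2-SVP and use that value at B3LYP-D3(BJ)/def2-SVP: eight pairs out of ten stay within 1.3 kcal/mol; in 55 of the 71 ranked pairs the lower member stays the same; the 0.4 kcal/mol of a difference compares with 2.9 kcal/mol for a reaction energy on its own: at least double; the accuracy of either level is not what these counts test.

This pair: a change of 2.4 kcal/mol in the difference, outside the 1.3 kcal/mol that covers eight pairs in ten; and a ranking is possible at B3LYP/def2-SVP (the cyclopropyl member lower) but not at B3LYP-D3(BJ)/def2-SVP.

How often such an estimate holds was counted on some computed cases of the class; for further cases it may hold less often.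

On the same geometries the more reliable ωB97M-V/def2-TZVP gives reaction energies of -0.5 kcal/mol for the methoxymethyl member and -1.5 kcal/mol for the cyclopropyl member. In electronic energy the step for the cyclopropyl member then lies too near zero to be called uphill or downhill.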